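`C[C:8](C)=[NH:2].C[C:9](=O)[NH2:5]`

Four atoms carry everything that changes here: C8, N2, C9 and N5, and at the saddle point they close a ring of four. Before trusting any figure for this step, it is worth asking what the structures alone say.

The imine `C[C:8](C)=[NH:2]` meets the amide `C[C:9](=O)[NH2:5]`, and the product is `C[C:9](=O)[NH:2][C:8](C)(C)[NH2:5]`. Reading the labels through the reaction, C8-N5 forms and N2-C9 forms, while C9-N5 breaks. The double bond C8-N2 drops to a single bond. The amino group leaves the carbonyl carbon C9 for C8, and the imine nitrogen N2 takes its place on C9. Two bonds form and one breaks, all within that ring of reacting atoms at the transition state.

What has to be known next? How high is the saddle point above the two molecules, and how does that figure depend on the level that is asked? A figure without its convention says nothing, so the convention comes ahead of it: unless something else is named, an energy here is an electronic energy at B3LYP-D3(BJ)/def2-SVP in the gas phase, and a barrier is counted from the separated molecules. The saddle point and the minima on both sides were optimised at B3LYP-D3(BJ)/def2-SVP; every other level is a single point on those structures.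

What is the barrier at the level of the optimisation itself? The climb comes out as a 42.7 kcal/mol barrier in electronic energy above the separated molecules at B3LYP-D3(BJ)/def2-SVP in the gas phase. And with the dispersion term left out? Then the calculation gives a 49.1 kcal/mol barrier in electronic energy above the separated molecules at B3LYP/def2-SVP//B3LYP-D3(BJ)/def2-SVP in the gas phase. The third level asked returns a 46.5 kcal/mol barrier in electronic energy above the separated molecules at M06-2X/def2-TZVP//B3LYP-D3(BJ)/def2-SVP in the gas phase. From the fourth comes a 45.8 kcal/mol barrier in electronic energy above the separated molecules at ωB97M-V/def2-TZVP//B3LYP-D3(BJ)/def2-SVP in the gas phase.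

A sceptic then wants the differences stated against one fixed reference, the level of the geometries. What does the dispersion term do on its own? Here, at B3LYP-D3(BJ)/def2-SVP, in electronic energy, the D3(BJ) dispersion term lowers the barrier, counted from the separated molecules, by 6.4 kcal/mol. What of the two levels with the other basis set? For one of them, in electronic energy in the gas phase, the change from B3LYP-D3(BJ)/def2-SVP to M06-2X/def2-TZVP//B3LYP-D3(BJ)/def2-SVP raises the barrier, counted from the separated molecules, by 3.8 kcal/mol. For the other, in electronic energy in the gas phase, the change from B3LYP-D3(BJ)/def2-SVP to ωB97M-V/def2-TZVP//B3LYP-D3(BJ)/def2-SVP raises the barrier, counted from the separated molecules, by 3.1 kcal/mol.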